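Student: When these two molecules join into a ring, what happens along the way, and where is the top of the hill?

Tutor: Let us begin with what the drawings show. One partner is `[CH:5]#[N+:4][CH2-:7]`, a chain of three heavy atoms. C5 carries one hydrogen and is drawn with a triple bond to N4, which bears the formal positive charge. C7 is a methylene end with the formal negative charge. The other partner is `CO[C:1](C)=[CH2:9]`, an alkene. C1 carries a methoxy group and a methyl group, while C9 is an unsubstituted methylene end. The product is `CO[C@@:1]1(C)[CH:5]=[N:4][CH2:7][CH2:9]1`, a five-membered ring. In it C1 still holds its methoxy and methyl groups and has become a stereocentre.

Comparing the two sides tells us which bonds must change. C5-C1 forms, and C7-C9 forms. C1-C9 drops to a single bond, and C5-N4 drops to a double bond. The formal charges on N4 and C7 are gone in the product.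

That leaves several things open. How high is the barrier? Where along the path does the transition state lie? Does the path pass through one stage or several? How do the two new bonds stand relative to each other at the top?

Two conventions are needed to read what comes next. For the bonds, the bond orders are of Wiberg's kind, in the IAO basis. For the energies, energies are given in electronic energy at B3LYP-D3(BJ)/def2-SVP in the gas phase, unless something else is named, and a barrier is counted from the complex of the two partners.

Now walk the path from the reactant end, keeping an eye on the two pairs of carbon atoms that are to be joined. In the calculation, at 1% of the stretch of the path in which the bonds change the electronic energy at B3LYP-D3(BJ)/def2-SVP in the gas phase is 9.7 kcal/mol above the complex of the two partners, with C5-C1 at 2.75 Å (bond order 0.05), C7-C9 at 2.72 Å (0.05).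

The next thing to look for is the top. According to the computed path, the transition state comes at 31% of the stretch of the path in which the bonds change. Judged by how far the bond changes have come, the transition state is early. The saddle point stands for a barrier of 16.1 kcal/mol in electronic energy above the complex of the two partners at B3LYP-D3(BJ)/def2-SVP in the gas phase. A second energy evaluation on the same geometry gives a barrier of 17.3 kcal/mol in electronic energy above the complex of the two partners at ωB97M-V/def2-TZVP//B3LYP-D3(BJ)/def2-SVP in the gas phase.

What about the two new bonds at that point? Here C7-C9 and C5-C1 are about equally far along at the transition state. As for the shape of the whole journey, the path has a single stage.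

Beyond the top, each new bond has a midpoint of its own. For one bond, C7-C9 is half changed at 44% of the stretch of the path in which the bonds change. For the other, C5-C1 is half changed at 51% of that stretch.

Finally, look at the ring close to the product end, again at the same two carbon-carbon contacts and at the energy that goes with them. There, at 96% of the stretch of the path in which the bonds change the electronic energy at B3LYP-D3(BJ)/def2-SVP in the gas phase is 43.4 kcal/mol below the complex of the two partners, with C5-C1 at 1.76 Å (bond order 0.86), C7-C9 at 1.65 Å (0.97).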